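`C[C:3](=O)[O:7]/[C:2](C)=[N:5]/c1cc(F)cc(F)c1`

The bonds to be made and broken lie between the labelled atoms N5, C3 and O7 of `C[C:3](=O)[O:7]/[C:2](C)=[N:5]/c1cc(F)cc(F)c1>>C[C:3](=O)[N:5](c1cc(F)cc(F)c1)[C:2](C)=[O:7]`. As drawn, from left to right, this step is a Mumm rearrangement. The reactant is an isoimide. Its carbon C2 carries a methyl group, a double bond to N5 and a single bond to O7. O7 links C2 to C3, the carbonyl carbon of an acetyl group, and C3 also bears a methyl group and an unlabelled carbonyl oxygen. N5 has two bonded neighbours in the reactant: C2 and a phenyl ring with two fluorine atoms, both meta to the nitrogen. The four atoms C3, O7, C2 and N5 form an open chain, with C3 and N5 at its two ends. The product is an imide, in which N5 has three bonded neighbours: C2, C3 and the difluorophenyl ring. Both C2 and C3 are carbonyl carbons of acetyl groups there, and O7 is the carbonyl oxygen on C2, with C2 as its one neighbour. On the product side, N5-C3 is the new bond and O7-C3 is gone: C3 passes from O7 to N5. C2-O7 rises to a double bond. C2-N5 drops to a single bond. Neither molecule carries a formal charge, and N5 bears no hydrogen on either side. Both levels are run on one set of geometries, from B3LYP-D3(BJ)/def2-SVP; the comparison is of electronic energies in the gas phase; a reaction energy is the difference between the reactant and the product, each at its lowest located minimum. At B3LYP-D3(BJ)/def2-SVP this step's reaction energy is -13.1 kcal/mol; at ωB97M-V/def2-TZVP it is -10.6 kcal/mol: the reaction energy shifts by +2.5 kcal/mol. For this class (147 counted steps), the shift has a median of +2.3 kcal/mol, eight of ten from +1.5 kcal/mol to +3.1 kcal/mol; this step is among those counted and lies inside that span. As to a further step of the class, add 2.3 kcal/mol to the value at B3LYP-D3(BJ)/def2-SVP, and the result estimates its reaction energy at ωB97M-V/def2-TZVP, with a margin of 0.8 kcal/mol, that span's farthest reach from its median; such a margin covers the move from one level to the other and says nothing of the error left at the second. On this step: -13.1 kcal/mol plus 2.3 kcal/mol gives -10.8 kcal/mol; at ωB97M-V/def2-TZVP the calculation gives -10.6 kcal/mol; 0.2 kcal/mol apart, inside the margin.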